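I start with the drawing. The bromo member is `Br/[CH:7]=[CH:3]/[CH:5]=[CH2:4].O=C1C=C(Br)C(=O)[CH:6]=[CH:1]1>>O=C1C=C(Br)C(=O)[C@@H:6]2[C@H:7](Br)[CH:3]=[CH:5][CH2:4][C@H:1]12`. The diene `Br/[CH:7]=[CH:3]/[CH:5]=[CH2:4]` carries its bromine on C7, a carbon that gains a bond. The ring partner `O=C1C=C(Br)C(=O)[CH:6]=[CH:1]1` has a second bromine of its own, on a carbon outside the reacting atoms. Two bonds form: C4-C1 and C7-C6. C5-C3 rises to a double bond. C3-C7, C4-C5 and C1-C6 each drop to a single bond. The methyl member keeps that ring partner and has a methyl group on C7 in place of the bromine: `C/[CH:7]=[CH:3]/[CH:5]=[CH2:4]`. That is the one change, and it sits directly on a reacting atom.

What should it do? The forecaster reasoned that a methyl group on C7 would push electrons into the diene and ease charge transfer into the ring partner. The forecaster judged that a bromine on C7 would pull electrons away by induction and make the diene a poorer partner. It expected the larger bromine to press against the ring near C6 and add to the barrier. The forecaster concluded that the methyl member should have the lower barrier, with the electronic effect as the main part of the gap.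

The setting, unless another is named: electronic energy, ωB97M-V/def2-TZVP//B3LYP-D3(BJ)/def2-SVP, the gas phase; a barrier is measured from the separated molecules. On the ranking of the two members: the blind forecast that the methyl member would have the lower barrier holds: the barrier in electronic energy above the separated molecules at ωB97M-V/def2-TZVP//B3LYP-D3(BJ)/def2-SVP in the gas phase for the methyl member, 10.5 kcal/mol, is lower than that for the bromo member, 13.4 kcal/mol. The blind forecast of 2.5 kcal/mol for the gap by which the methyl member would lie below the other, both barriers taken in electronic energy above the separated molecules at ωB97M-V/def2-TZVP//B3LYP-D3(BJ)/def2-SVP in the gas phase, came out 0.4 kcal/mol too small, which counts as a hit. With the swap on C7, the barrier in electronic energy above the separated molecules at ωB97M-V/def2-TZVP//B3LYP-D3(BJ)/def2-SVP in the gas phase of the bromo member lies 2.9 kcal/mol above that of the methyl member.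

Now I turn to the transition states, one bond at a time. The changed group sits on C7. The bond to ask about next is C7-C6. C7-C6 at the transition state of the bromo member, 2.39 Å, is shorter than that bond at the transition state of the methyl member, 2.51 Å. Then I take the other new bond. C4-C1 at the transition state of the bromo member, 2.07 Å, is longer than that bond at the transition state of the methyl member, 2.00 Å.

I want to know how far each bond has come. The bond orders are of Wiberg's kind, in the IAO basis, at B3LYP-D3(BJ)/def2-SVP. At the transition state of the methyl member, C4-C1 is further along than C7-C6, and C4-C1 is further along than C7-C6 at the transition state of the bromo member. The mean share of their change in bond order that the two forming bonds have made at the transition state of the methyl member, 36%, and that at the transition state of the bromo member, 36%, are about the same. How evenly do the two forming bonds change? The synchronicity at the transition state of the methyl member, 0.67, is smaller than that at the transition state of the bromo member, 0.78. Where on the path do these saddle points stand? The transition state is early in both members.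

Where does the step end? The reaction energy in electronic energy between the separate, relaxed molecules of the two sides at ωB97M-V/def2-TZVP//B3LYP-D3(BJ)/def2-SVP in the gas phase for the bromo member, -44.5 kcal/mol, is lower than that for the methyl member, -42.4 kcal/mol. I take one more pair of barriers. The barrier in electronic energy above the separated molecules at B3LYP-D3(BJ)/def2-SVP in the gas phase for the bromo member, 6.0 kcal/mol, is higher than that for the methyl member, 2.9 kcal/mol.

And the C7-C6 distance at the transition state, beside the barrier?

In this pair the lower barrier in electronic energy above the separated molecules at ωB97M-V/def2-TZVP//B3LYP-D3(BJ)/def2-SVP in the gas phase goes with the longer C7-C6 distance at the transition state.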